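When I read `C=CC[N+:1](=[CH2:3])[O-:4].N#CC[CH:7]=[CH2:8]>>C=CC[N:1]1[CH2:3][C@@H:7](CC#N)[CH2:8][O:4]1`, which bonds have to be made and broken, and how high is the barrier to doing that?

As drawn, from left to right, this step is a 1,3-dipolar cycloaddition of a nitrone to an alkene.

Two bonds have to be made, C3-C7 and O4-C8. Alongside them, C3-N1 drops to a single bond and C7-C8 drops to a single bond. Now look at what sits on those atoms, one molecule at a time. In the nitrone, N1 carries the formal positive charge and three substituents: the allyl group, O4 through a single bond, and C3 through a double bond. O4 carries the formal negative charge and has no other partner, and C3 is a methylene end with two hydrogens. The alkene has a terminal double bond: C7 bears one hydrogen and the cyanomethyl group, and C8 is a methylene end with two hydrogens. The methylene carbon of the nitrone therefore joins the substituted alkene carbon, and the oxygen joins the unsubstituted one. What is new in the product is a five-membered ring that holds both new bonds, with N1 and O4 now neutral and linked to each other in the ring. N1 bears the allyl group as its ring substituent, and C7 is a stereocentre, drawn with one configuration, bearing the cyanomethyl group.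

The two barriers told here count from the separated molecules; in this class two molecules meet at the saddle point; all at B3LYP-D3(BJ)/def2-SVP, geometries and harmonic frequencies too, as ideal gases at 298.15 K and 1 atm each. A Gibbs free energy of activation adds to the electronic barrier the changes in zero-point energy, thermal enthalpy and, times minus the temperature, entropy. This step's barrier goes from 6.9 kcal/mol in electronic energy to 21.1 kcal/mol in free energy: by +14.2 kcal/mol. +13.3 kcal/mol is the entropy term by itself: where two molecules moved and turned freely, one unit does so at the saddle point, and the rest has become vibration. 318 of this class's steps give a median correction of +14.6 kcal/mol; their middle four fifths span +13.6 kcal/mol to +15.5 kcal/mol; the step told here lies inside that range. A margin of 1.0 kcal/mol around the electronic barrier plus 14.6 kcal/mol took in at least four in five of these steps: keep it for a further step. Here: 21.5 kcal/mol by the sum, 21.1 kcal/mol by the calculation: 0.4 kcal/mol apart, inside the margin.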